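Start with what sits at the reacting atoms of `COc1cccc(/[N:4]=[C:1](\C)[N-:5][N+:8]#[C:7]C)c1>>COc1cccc(-[n:4]2[c:7](C)[n:8][n:5][c:1]2C)c1`: N4 carries a meta-methoxyphenyl group, and C7 carries a methyl group. As drawn, from left to right, this step is a ring closure of an N-imidoyl nitrile imine to a 4H-1,2,4-triazole.

The reactant is one open-chain molecule, neutral overall, with a formal minus on N5 and a formal plus on N8. N4 is an imine nitrogen, double-bonded to C1, and C1 has a methyl group of its own. The chain runs from N4 through C1, N5 and N8 to C7, and C7-N8 is drawn as a triple bond. N4 and C7 are the two ends of this chain.

The product is also one molecule, a neutral five-membered ring with no formal charges on it. C7-N4 is the one new bond: it joins the two ends of the chain, and the ring closes on it. No bond breaks as drawn. The remaining changes are in the drawn bond orders. C1-N4 drops to a single bond. N5-C1 rises to a double bond. C7-N8, triple on the reactant side, is a double bond on the product side. The formal minus on N5 and the formal plus on N8 are gone. N4 now has three single bonds, to C1, to C7 and to the aryl group. N5 and N8 end as the adjacent pair of ring nitrogens, with no substituent on either.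

The two reaction energies told here are taken between the reactant and the product, each at its lowest located minimum, as the product side's energy less the reactant side's; the class is one in which one molecule becomes another; geometries, harmonic frequencies and energies are all computed at B3LYP-D3(BJ)/def2-SVP in the gas phase. This step has an electronic reaction energy of -52.6 kcal/mol; with zero-point energy it stands at -50.3 kcal/mol: a correction of +2.3 kcal/mol. The correction is a change in zero-point energy, the energy that every vibration keeps even at absolute zero: no molecule is gained or lost here, so the correction reflects stiffer or softer vibrations, not more or fewer of them. Over all 14,077 computed steps in which one molecule becomes another, whatever their class, none larger than 26 non-hydrogen atoms, around a median of 0.0 kcal/mol, four in five of the corrections lie from -0.9 kcal/mol to +1.8 kcal/mol; for any such step of a class not counted here the electronic reaction energy stands as the estimate; margin 1.8 kcal/mol. Set apart as this class, 33 counted steps show a median correction of +2.3 kcal/mol, with +2.1 kcal/mol to +2.9 kcal/mol for four in five; this step lies inside that range. The finer rule puts the reaction energy with zero-point energy of a further step of the class at its electronic reaction energy plus 2.3 kcal/mol, margin 0.6 kcal/mol, that range's farthest reach from its median; the two margins come from how far the corrections scatter; the error of the level itself is in neither. Worked on this step, the rule by the count of molecules keeps -52.6 kcal/mol; computed: -50.3 kcal/mol; 2.3 kcal/mol apart, outside the count's margin of 1.8 kcal/mol. The class's rule on this step: -52.6 kcal/mol plus 2.3 kcal/mol gives -50.3 kcal/mol, which is the computed value to the tenth; the nearer estimate is the class's. This step's electronic reaction energy is better taken from ωB97M-V/def2-TZVP, which on the same geometries gives -59.6 kcal/mol.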